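The forecaster thought first of the two functions on offer in the structures, a carbon-carbon double bond and a peroxide. The step as drawn runs `COC(=O)[C:7](CO)=[CH2:2].FC(F)(F)[C:4](=[O:6])[O:1][OH:8]>>COC(=O)[C@:7]1(CO)[CH2:2][O:8]1.FC(F)(F)[C:4]([OH:6])=[O:1]`. As drawn, from left to right, this step is an epoxidation of an alkene by a peracid (the Prilezhaev reaction). Partner A is `[CH2:2]=[C:7](CO)C(=O)OC`, which bears C2 and C7, and partner B is `[O:6]=[C:4]([O:1][OH:8])C(F)(F)F`, which bears O1, C4, O6, O8 and H8.

The drawing can be read before anything is computed. C2 is a methylene end, doubly bonded to C7, and C7 also bears the ester group and the hydroxymethyl group. In the other molecule O8 carries H8 and is bonded to O1. O1 is bonded to C4, and C4 bears the carbonyl oxygen O6 and the trifluoromethyl group. On the product side C2-O8 and C7-O8 have formed, and H8-O6 is a new bond. O8-O1 breaks and O8-H8 breaks. O1-C4 rises to a double bond, while C4-O6 and C2-C7 each drop to a single bond.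

The forecaster reasoned that the trifluoromethyl group should make partner B strongly electrophilic and should lower the barrier. The forecaster argued that the ester group should drain electron density from the double bond of partner A, and that this bond would have to donate into O8-O1. The forecaster reasoned that the two effects would oppose each other. Tying two molecules into one arrangement was thought to add an entropy cost to the free-energy barrier above the complex. The forecaster inferred that an electron-poor alkene should bring the transition state somewhat further along than a simple alkene would. The forecaster expected O8-O1 to be clearly stretched at the saddle point. H8 should still be essentially bound to O8, with the hydrogen transfer trailing. The forecaster concluded that the transition state would sit near the middle of the path.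

The computed structures come next, beginning with the kind of path that joins the two ends. The path runs in one stage, and its saddle point carries a single imaginary frequency of 395i cm-1.

The energies are the next question. What follows is free energy (harmonic, 1 M) at ωB97M-V/def2-TZVP on geometries from B3LYP-D3(BJ)/def2-SVP in the gas phase, with each barrier counted from the complex of the two partners, wherever nothing else is named. The frontier orbitals offer one view of the two molecules as they meet. The gap from the HOMO of partner B to the LUMO of partner A at B3LYP-D3(BJ)/def2-SVP, 7.3 eV, is larger than the gap from the HOMO of partner A to the LUMO of partner B at B3LYP-D3(BJ)/def2-SVP, 5.8 eV. Reaching the saddle point also costs each molecule a distortion. The electronic distortion energy of partner B at B3LYP-D3(BJ)/def2-SVP in the gas phase, 23.8 kcal/mol, is larger than that of partner A, 3.8 kcal/mol. Against these costs stands an electronic interaction energy of -21.8 kcal/mol between the two distorted partners at the transition state at B3LYP-D3(BJ)/def2-SVP in the gas phase. The 3.8 kcal/mol of electronic energy to distort partner A, the 23.8 kcal/mol of electronic energy to distort partner B and the electronic interaction energy of -21.8 kcal/mol between them add up to the barrier of 5.8 kcal/mol in electronic energy above the separated molecules at B3LYP-D3(BJ)/def2-SVP in the gas phase. The figure for the step itself is a 23.0 kcal/mol barrier at ωB97M-V/def2-TZVP//B3LYP-D3(BJ)/def2-SVP in the gas phase, in free energy (harmonic, 1 M), above the complex of the two partners. The blind forecast of 22.0 kcal/mol for the barrier in free energy (harmonic, 1 M) above the complex of the two partners at ωB97M-V/def2-TZVP//B3LYP-D3(BJ)/def2-SVP in the gas phase came out 1.0 kcal/mol too low, which counts as a hit. The far end of the step lies at a -57.2 kcal/mol reaction energy at ωB97M-V/def2-TZVP//B3LYP-D3(BJ)/def2-SVP in the gas phase, in free energy (harmonic, 1 M), between the minima at the two ends of the path.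

The geometry of the saddle point can now be taken bond by bond. The peroxide link shows an O8-O1 distance of 1.43 Å at the reactant end of the path and an O8-O1 distance of 1.81 Å at the transition state. The forecast of 1.88 Å for O8-O1 came out 0.07 Å too long, which counts as a hit. On the hydroxyl group the optimised structures have an O8-H8 distance of 0.99 Å at the reactant end of the path and an O8-H8 distance of 1.00 Å at the transition state. The forecast of 1.04 Å for O8-H8 came out 0.04 Å too long, which counts as a hit. For the two new carbon-oxygen contacts, C2-O8 at the transition state, 2.07 Å, is shorter than C7-O8, 2.17 Å. Their final values are a C2-O8 distance of 1.43 Å at the product end of the path and a C7-O8 distance of 1.44 Å.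

Lengths leave open how the electrons are shared out, and that question needs another measure. The bond orders are of Wiberg's kind, in the IAO basis and the charges are IAO charges, at B3LYP-D3(BJ)/def2-SVP. On the charge between the molecules, partner A has given up 0.33 e of charge at the transition state, and partner B has taken up 0.33 e of charge at the transition state. The methylene end C2 carries a charge of -0.26 e on C2 at the reactant end of the path and a charge of -0.17 e on C2 at the transition state. The peroxide oxygen bound to C4 carries a charge of -0.13 e on O1 at the reactant end of the path and a charge of -0.31 e on O1 at the transition state.

The remaining question is how far each bond has come. Among the new contacts to O8, the bond order of C7-O8 at the transition state, 0.23, is smaller than that of C2-O8, 0.31. On the side of the bonds that break, the bond order of O8-H8 at the transition state, 0.74, is larger than that of O8-O1, 0.53. C2-O8 has made 34% of its change in bond order at the transition state, and C7-O8 has made 26% of its change in bond order. O8-O1 has made 45% of its change in bond order. The transfer of H8 has its own pair of figures: O8-H8 has made 7% of its change in bond order, and H8-O6 has made 8% of its change in bond order. On average the several forming and breaking bonds stand at 24% of their change in bond order. The blind forecast that the transition state would be central does not hold: the saddle point is early.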